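`Clc1ccccc1[N:5]=[N+:9]=[N-:8].COC[C:7]#[CH:4]`

Two new bonds have to be made here, N5-C7 and N8-C4, as drawn in `Clc1ccccc1[N:5]=[N+:9]=[N-:8].COC[C:7]#[CH:4]>>COC[c:7]1[n:5](-c2ccccc2Cl)[n:9][n:8][cH:4]1`. As drawn, from left to right, this step is a 1,3-dipolar cycloaddition of an azide to an alkyne. N5 is the azide nitrogen that carries the chlorophenyl ring, and N8 is the terminal nitrogen of the chain N5, N9, N8. C7 is the alkyne carbon that carries the methoxymethyl group, and C4 is the alkyne carbon that carries hydrogen. The product ring has five atoms, C7, N5, N9, N8 and C4, with the chlorophenyl ring on N5 and the methoxymethyl group on C7. C7-C4 is a triple bond in the alkyne and a ring bond in the product. Two questions stand open at this point. How high is the barrier to making N5-C7 and N8-C4? And how far does that number differ from one level of theory to another for this one saddle point? The saddle point and the minima on both sides were optimised at B3LYP-D3(BJ)/def2-SVP, and every other level is a single point on those geometries. What follows is electronic energy at B3LYP-D3(BJ)/def2-SVP in the gas phase, with each barrier counted from the separated molecules, wherever nothing else is named.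

Four other levels stand beside the level of the geometry, and the shifts come before the barriers themselves. For the first single point, with B3LYP-D3(BJ)/def2-SVP as the reference, B3LYP/6-31G(d)//B3LYP-D3(BJ)/def2-SVP gives a barrier, counted from the separated molecules, that is 5.5 kcal/mol higher, in electronic energy in the gas phase. The second single point uses the same structures, and with B3LYP-D3(BJ)/def2-SVP as the reference, M06-2X/6-311+G(d,p)//B3LYP-D3(BJ)/def2-SVP gives a barrier, counted from the separated molecules, that is 6.5 kcal/mol higher, in electronic energy in the gas phase. For the third single point, with B3LYP-D3(BJ)/def2-SVP as the reference, PBE0-D3(BJ)/def2-SVP//B3LYP-D3(BJ)/def2-SVP moves the barrier, counted from the separated molecules, by no more than 0.1 kcal/mol, in electronic energy in the gas phase: the two values count as about the same. The fourth single point ends the series, and with B3LYP-D3(BJ)/def2-SVP as the reference, ωB97X-D/def2-SVP//B3LYP-D3(BJ)/def2-SVP gives a barrier, counted from the separated molecules, that is 4.2 kcal/mol higher, in electronic energy in the gas phase.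

The barriers themselves now come in the same order. The reference value is a 9.3 kcal/mol barrier in electronic energy above the separated molecules at B3LYP-D3(BJ)/def2-SVP in the gas phase. The first single point yields a 14.8 kcal/mol barrier in electronic energy above the separated molecules at B3LYP/6-31G(d)//B3LYP-D3(BJ)/def2-SVP in the gas phase. The second yields a 15.8 kcal/mol barrier in electronic energy above the separated molecules at M06-2X/6-311+G(d,p)//B3LYP-D3(BJ)/def2-SVP in the gas phase. The third yields a 9.2 kcal/mol barrier in electronic energy above the separated molecules at PBE0-D3(BJ)/def2-SVP//B3LYP-D3(BJ)/def2-SVP in the gas phase. The fourth yields a 13.5 kcal/mol barrier in electronic energy above the separated molecules at ωB97X-D/def2-SVP//B3LYP-D3(BJ)/def2-SVP in the gas phase.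

One question remains, on the other end of the step: how much energy separates `[N-]=[N+]=Nc1ccccc1Cl` and `C#CCOC` from `COCc1cnnn1-c1ccccc1Cl`? The level of the geometry returns a reaction energy that comes to -73.4 kcal/mol in electronic energy between the separate, relaxed molecules of the two sides at B3LYP-D3(BJ)/def2-SVP in the gas phase. The first single point returns a reaction energy that comes to -66.7 kcal/mol in electronic energy between the separate, relaxed molecules of the two sides at B3LYP/6-31G(d)//B3LYP-D3(BJ)/def2-SVP in the gas phase. The second returns a reaction energy that comes to -73.5 kcal/mol in electronic energy between the separate, relaxed molecules of the two sides at M06-2X/6-311+G(d,p)//B3LYP-D3(BJ)/def2-SVP in the gas phase. The third returns a reaction energy that comes to -81.9 kcal/mol in electronic energy between the separate, relaxed molecules of the two sides at PBE0-D3(BJ)/def2-SVP//B3LYP-D3(BJ)/def2-SVP in the gas phase. The fourth returns a reaction energy that comes to -80.6 kcal/mol in electronic energy between the separate, relaxed molecules of the two sides at ωB97X-D/def2-SVP//B3LYP-D3(BJ)/def2-SVP in the gas phase.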